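Student: When two molecules of dichloroketene join to a four-membered lactone, which of the new bonds is made at which point of the path, and how high is the barrier?

Start with what is drawn. Both partners are the same molecule, `O=C=C(Cl)Cl`. Each has a central carbon between an oxygen and a terminal carbon, and that terminal carbon bears two chlorine atoms. In the labelled reaction, `O=[C:1]=[C:6](Cl)Cl.ClC(Cl)=[C:3]=[O:5]>>O=[C:1]1[C:6](Cl)(Cl)[C:3](=C(Cl)Cl)[O:5]1`, one molecule reacts through C1, its central carbon, and C6, its dichloro-substituted end. The other reacts through C3, its central carbon, and O5, its oxygen. C6-C3 forms and C1-O5 forms, and the ring of the product `O=[C:1]1[O:5][C:3](=C(Cl)Cl)[C:6]1(Cl)Cl` contains just these four atoms. C6-C1 drops to a single bond, and C3-O5 drops to a single bond. The dichloromethylene group on C3 and the oxygen on C1 stay outside the ring, each still doubly bonded.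

What would one expect from these structures alone? The forecaster reasoned that the central carbon of a ketene is its electrophilic site, and that the terminal carbon carries the nucleophilic character. It reasoned that the carbon end of one partner should therefore attack the central carbon of the other, and that the oxygen would swing in to close the ring afterwards. The forecaster pictured a single saddle point followed by a charge-separated region, so that the path would run in two stages. It judged that the transition state should sit midway, since one bond would be partly made and the ring would still be open. The forecaster thought that the ketene units would have to bend and that the polarity of the partners should keep the cost moderate.

Now the calculation, with its conventions stated once: the level is B3LYP-D3(BJ)/def2-SVP in the gas phase and the energies are given in electronic energy, unless something else is named; a barrier is counted from the complex of the two partners. And for the bonds, by bond order is meant the Wiberg bond order in the IAO basis, by charge the IAO charge.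

Walk along the path from the reactant end and look at the two distances across the gap at the top of the energy profile: at 29% of the stretch of the path in which the bonds change the electronic energy at B3LYP-D3(BJ)/def2-SVP in the gas phase is 23.2 kcal/mol above the complex of the two partners, with C6-C3 at 1.94 Å (bond order 0.44), C1-O5 at 2.51 Å (0.08). This is the saddle point. Concerning its place on the path, the blind forecast that the transition state would be central does not hold: judged by how far the bond changes have come, the transition state is early.

Its height is a 23.2 kcal/mol barrier in electronic energy above the complex of the two partners at B3LYP-D3(BJ)/def2-SVP in the gas phase. A single-point energy on the same geometry gives a 23.9 kcal/mol barrier in electronic energy above the complex of the two partners at ωB97M-V/def2-TZVP//B3LYP-D3(BJ)/def2-SVP in the gas phase. As for the height, the blind forecast of 26.0 kcal/mol for the barrier in electronic energy above the complex of the two partners at B3LYP-D3(BJ)/def2-SVP in the gas phase lies 2.8 kcal/mol over the calculated value.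

Past the top, keep your eye on O5 and C1, the pair that has yet to close the ring. In the calculation, at 75% of the stretch of the path in which the bonds change the electronic energy at B3LYP-D3(BJ)/def2-SVP in the gas phase is 0.7 kcal/mol above the complex of the two partners, with C6-C3 at 1.54 Å (bond order 0.92), C1-O5 at 1.83 Å (0.55).

That leaves your question about the sequence. The blind forecast that C6-C3 would change before C1-O5 along the path holds: along the path C6-C3 changes before C1-O5. On the form of the path as a whole, the forecast that the path would run in two stages does not hold: the path runs in one stage.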